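Notes to self on this pair. What stays the same: the fluorinated diene `F[C:3]([CH:6]=[CH2:1])=[CH2:4]`, the aldehyde group on the other partner, and the bonds that have to form. Drawn for the dimethylcarbamoyl member, the reaction is `F[C:3]([CH:6]=[CH2:1])=[CH2:4].CN(C)C(=O)C[CH:8]=[O:7]>>CN(C)C(=O)C[C@@H:8]1[CH2:1][CH:6]=[C:3](F)[CH2:4][O:7]1`. C1 joins the aldehyde carbon C8 and C4 joins the aldehyde oxygen O7, so two bonds form, C1-C8 and C4-O7, and the product has a six-membered ring of O7, C8, C1, C6, C3 and C4. On the way C1-C6 and C3-C4 drop to single bonds, C8-O7 drops to a single bond, and C6-C3 rises to a double bond. The fluorine stays on C3 throughout.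

What changes: one group on the aldehyde partner, `CN(C)C(=O)C[CH:8]=[O:7]` against `[O:7]=[CH:8]Cc1cccc(F)c1`. It is dimethylcarbamoyl in one and 3-fluorophenyl in the other. In both, the group hangs on a methylene carbon, and that methylene stands on C8. C8 gains a bond, the methylene gains none, and the varied group sits beyond the methylene: on no reacting atom, and next to none.

Open questions. How high is the barrier with each group? What happens at C1-C8, the bond on the carbon that carries the side chain, and what at C4-O7, at the other end of the new ring? Where does each reaction end?

Before any energy: unless something else is named, barriers are counted from the separated molecules and given in electronic energy, in the gas phase, at ωB97M-V/def2-TZVP//B3LYP-D3(BJ)/def2-SVP. For the barrier, from the dimethylcarbamoyl member to the 3-fluorophenyl member the barrier in electronic energy above the separated molecules at ωB97M-V/def2-TZVP//B3LYP-D3(BJ)/def2-SVP in the gas phase goes up by 1.7 kcal/mol, from 26.5 kcal/mol to 28.2 kcal/mol.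

Now the saddle points. In each member the reacting atoms form a ring of six atoms, and the shape is exo. The side chain stands on C8. The bond to take up next is C1-C8, and then C4-O7. Bond language for these notes: bond orders are Wiberg bond orders in the IAO basis, at B3LYP-D3(BJ)/def2-SVP. How long is each of the two bonds in each member, and how much of its change in bond order has each made? The two members are about the same in the C1-C8 distance, the C4-O7 distance, the share of its change in bond order that C1-C8 has made and the share of its change in bond order that C4-O7 has made, all at the transition state. On the position of the saddle point along the path, the transition state is central in both members.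

Now the end of the step, the ring products `CN(C)C(=O)C[C@@H]1CC=C(F)CO1` and `FC1=CC[C@@H](Cc2cccc(F)c2)OC1`. The reaction energy in electronic energy between the separate, relaxed molecules of the two sides at ωB97M-V/def2-TZVP//B3LYP-D3(BJ)/def2-SVP in the gas phase for the dimethylcarbamoyl member, -26.8 kcal/mol, and that for the 3-fluorophenyl member, -27.0 kcal/mol, are about the same.

Back to the barrier once more: the barrier in electronic energy above the separated molecules at B3LYP-D3(BJ)/def2-SVP in the gas phase for the 3-fluorophenyl member, 21.7 kcal/mol, is higher than that for the dimethylcarbamoyl member, 19.8 kcal/mol.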